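Note to self on this step. The forecaster could see the structures, the bonds that change and the question asked; it could see no number from the calculation. The step as drawn: `O=C(N[C@H](C(=O)N1CCC(CC1)CCc1[c:5]([Cl:9])nc(N)nc1N)C)C1CC1.c1cccc[c:7]1[O-:3]>>C1(CCN(C([C@@H](NC(C2CC2)=O)C)=O)CC1)CCc1c(nc(n[c:5]1[O:3][c:7]1ccccc1)N)N.[Cl-:9]`. The change drawn is an attack of an anion on a halogen-bearing aromatic carbon. On the left, C5 carries Cl9 and O3 is the anionic oxygen of the phenoxide. On the right, C5 carries O3 and chloride stands alone. C5-O3 forms and C5-Cl9 breaks.

The forecaster reasoned that the two amino groups push electron density into the ring. It judged the ring a poor acceptor of negative charge. The forecaster concluded that an addition intermediate would be shallow or absent. It expected a single concerted act, with the carbon-oxygen bond forming as the carbon-chlorine bond stretches. Phenoxide was thought to be a soft, delocalised nucleophile with limited driving force. In the gas phase the bare anion should bind strongly to the amide or amino hydrogens of the substrate. The forecaster reasoned that much of this binding must be given up when O3 turns toward C5. That loss should add to the barrier. At the saddle point the forecaster expected substantial bonding to the incoming oxygen before chloride is fully released. The new carbon-oxygen bond should sit well above a normal single bond in length. The ring should hold little extra charge, so the carbon-chlorine bond should be clearly stretched with chloride departing.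

Counting starts at the two partners' complex, with gas-phase free energy (low modes after Grimme, 1 atm and 298 K). The source of the energies and coordinates is a neural network potential, OrbMol v2.

The step carries a -22.4 kcal/mol reaction energy from the first minimum to the last, the products staying together as one complex. The calculation puts the climb at a 15.4 kcal/mol barrier. The blind guess of 27.0 kcal/mol for the barrier turned out 11.6 kcal/mol too high. The start is one located arrangement of the partners, in one conformer, which need not be the lowest.

Now the bonds themselves. GFN2-xTB yielded both the charges and the Wiberg bond orders. The two drawn changes show a C5-O3 bond order of 0.48 in the transition structure and a C5-Cl9 bond order of 0.85. The bond from O3 into the phenoxide ring shows a C7-O3 bond order of 1.21.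

On lengths, the forming bond has C5-O3 at 1.80 Å in the transition structure. The guess of 1.85 Å for C5-O3 was 0.05 Å too long. The product has C5-O3 of length 1.34 Å at the product end. The breaking bond starts the comparison with C5-Cl9 of length 1.76 Å at the path's reactant end, set beside C5-Cl9 measuring 1.82 Å at the transition state. The forecast of 2.08 Å for C5-Cl9 lay 0.26 Å too long. The potential approximates ωB97M-V/def2-TZVPD. A correction fitted to DFT on like steps lowered the energy of the saddle point by three tenths of a kcal/mol.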